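Where on the path from open chain to ring does the saddle point of this step lie, and how high is it? The step as drawn is `CC(C)C/[CH:3]=[CH:1]/[C:4](C)=[N+:8]=[N-:6]>>CC(C)C[C@H:3]1[CH:1]=[C:4](C)[N:8]=[N:6]1`. The step drawn here, read from left to right, is a 1,5-electrocyclisation of a vinyldiazo compound to a 3H-pyrazole.

In the reactant, C3 bears a hydrogen and an isobutyl group, and a double bond joins it to C1. C1 is joined to C4, which carries a methyl group and the two nitrogens, N8 with a formal positive charge and N6 with a formal negative charge. The product is a five-membered ring. One bond forms, C3-N6. As drawn, C3-C1 drops to a single bond, C1-C4 rises to a double bond, and C4-N8 drops to a single bond.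

How close do C3 and N6 come at the saddle point? The path runs through C3-N6 measuring 2.23 Å at the transition state to C3-N6 measuring 1.48 Å at the product end of the path. By bond order is meant the Wiberg bond order in the IAO basis, by charge the IAO charge, at B3LYP-D3(BJ)/def2-SVP. How far has the new bond come there, and what has happened along the rest of the chain? C3-N6 stands at 37% of its change in bond order at the transition state. The carbon chain has C3-C1 with a bond order of 1.42 and C1-C4 with a bond order of 1.43, and the nitrogen end has C4-N8 with a bond order of 1.22 and N8-N6 with a bond order of 2.08. The saddle point is early, and the path has a single stage.

Does charge collect on either of the two atoms that join? The calculation has -0.16 e on C3 at the reactant end of the path beside -0.16 e on C3 at the transition state. For the other atom, the values are -0.14 e on N6 at the reactant end of the path beside -0.13 e on N6 at the transition state.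

How high is the saddle point, and where does the step end? For the energies, unless the sentence names something else, read every energy as electronic energy with zero-point energy at ωB97M-V/def2-TZVP on geometries from B3LYP-D3(BJ)/def2-SVP in the gas phase and every barrier as measured from the reactant at its lowest located minimum. The climb to the saddle point comes out as a barrier of 23.9 kcal/mol at ωB97M-V/def2-TZVP//B3LYP-D3(BJ)/def2-SVP in the gas phase, in electronic energy with zero-point energy, above the reactant at its lowest located minimum. The step ends with a -14.4 kcal/mol reaction energy at ωB97M-V/def2-TZVP//B3LYP-D3(BJ)/def2-SVP in the gas phase, in electronic energy with zero-point energy, between the reactant and the product, each at its lowest located minimum.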